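Two bonds have to be made in `[CH:7]#[N+:2][NH-:5].C1C[C:6](=[O:3])C1>>C1C[C:6]2(C1)[NH:5][N:2]=[CH:7][O:3]2`, C7-O3 and N5-C6, and none has to be broken outright. The step drawn here, read from left to right, is a 1,3-dipolar cycloaddition of a nitrile imine to a carbonyl group. The nitrile imine `[CH:7]#[N+:2][NH-:5]` is a chain of three heavy atoms: C7 carries one hydrogen and is joined by a triple bond to N2, and N2 is joined by a single bond to N5, which also carries one hydrogen. N2 bears a formal positive charge and N5 a formal negative charge. Hydrogen is the sole substituent at either end of this chain. The partner `C1C[C:6](=[O:3])C1` is cyclobutanone: C6 is the carbonyl carbon, double-bonded to O3, and it stands in a ring of four carbons, with two methylene groups attached to it and a third methylene group closing the ring. C6 carries no hydrogen, and O3 has no other bond. C7, the carbon end of the nitrile imine, bonds to the oxygen of the carbonyl group, and N5, the nitrogen end, bonds to its carbon. At the saddle point the reacting atoms C7, N2, N5, C6 and O3 form a ring of five atoms. C7-N2 drops to a double bond, and O3-C6 drops to a single bond. The product `C1C[C:6]2(C1)[NH:5][N:2]=[CH:7][O:3]2` holds a new ring of five atoms, closed through O3, C7, N2, N5 and C6, and it carries no formal charges. C6 now bears O3, N5 and the two methylene groups of the four-membered ring, and it is the spiro centre shared by the two rings. Gas phase, electronic energies, barriers from the separated molecules; the geometries come from B3LYP-D3(BJ)/def2-SVP. From M06-2X/def2-TZVP to ωB97M-V/def2-TZVP this step's barrier goes from 11.3 kcal/mol to 9.6 kcal/mol: by -1.7 kcal/mol. That move has a median of -2.0 kcal/mol in its class (35 steps computed alike) and runs from -3.3 kcal/mol to -1.5 kcal/mol in eight of ten: this step lies inside that span. For a next step of this class computed alike: add the class's median to the barrier at M06-2X/def2-TZVP and allow for 1.3 kcal/mol: in eight of ten or more of these steps the sum lay that near the barrier at ωB97M-V/def2-TZVP. This step's own sum, 9.3 kcal/mol, misses its barrier at ωB97M-V/def2-TZVP by 0.3 kcal/mol: within the allowance; without the median added the miss is 1.7 kcal/mol; this step is one of the 35 steps counted.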